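Start with the reacting atoms and what sits on them in this reaction: `C/[CH:4]=[CH:2]/OC(F)(F)F.Clc1ccc([C:1](=[O:7])[O:5][OH:6])cc1>>C[C@H:4]1[C@H:2](OC(F)(F)F)[O:6]1.Clc1ccc([C:1]([OH:7])=[O:5])cc1`. The step drawn here, read from left to right, is an epoxidation of an alkene by a peracid (the Prilezhaev reaction).

What does C4 carry? A methyl group and one hydrogen. And C2? One hydrogen and an ether oxygen, and that oxygen bears a trifluoromethyl group. C4 and C2 are the two carbons of the double bond in the alkene `C/C=C/OC(F)(F)F`.

Now turn to the peracid, `[O:7]=[C:1]([O:5][OH:6])c1ccc(Cl)cc1`. Walk along its reacting chain and you meet C1, the carbonyl carbon, which stands on a benzene ring with chlorine para to it. C1 is double-bonded to O7 and single-bonded to O5. O5 is joined to O6, and O6 carries H6.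

What do you find on the product side? Two molecules again. The epoxide `C[C@@H:4]1[O:6][C@H:2]1OC(F)(F)F` is a three-membered ring of two carbons and one oxygen. Its ring atoms are C4, C2 and O6. The other product, `[O:5]=[C:1]([OH:7])c1ccc(Cl)cc1`, is para-chlorobenzoic acid. Look closely at this acid: the former H6 sits on O7, the carbonyl oxygen of the peracid.

Which bonds are new? Three: C4-O6, C2-O6 and H6-O7. Which are gone? Two: O6-H6 and O6-O5. O6 passes from O5 to the two alkene carbons, and C4-C2 drops to a single bond. On the acid side, O5-C1 rises to a double bond, and C1-O7 drops to a single bond.

Reaction energies are differences between the separate, relaxed molecules of the two sides; one set of geometries, optimised at B3LYP-D3(BJ)/def2-SVP, serves both levels; the energies are electronic, in the gas phase. This step's reaction energy reads -52.6 kcal/mol at B3LYP-D3(BJ)/def2-SVP and -54.8 kcal/mol at ωB97M-V/def2-TZVP, a shift of -2.2 kcal/mol. Over 503 counted steps of this class, the shift has its median at -2.0 kcal/mol; -2.8 kcal/mol to -1.4 kcal/mol holds eight of ten; this step is among those counted and lies inside that span. With a further step of this class in hand, take 2.0 kcal/mol off its reaction energy at B3LYP-D3(BJ)/def2-SVP to estimate the one at ωB97M-V/def2-TZVP, usually to within 0.8 kcal/mol, that span's farthest reach from its median; that margin is on the change of level alone. On this step: -52.6 kcal/mol less 2.0 kcal/mol gives -54.6 kcal/mol, where ωB97M-V/def2-TZVP gives -54.8 kcal/mol; the difference, 0.2 kcal/mol, is inside the margin.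

How often such an estimate holds was counted on some computed cases of the class; for further cases it may hold less often.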